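Notes to self on one cycloaddition, forecast against calculation. The forecaster saw only the drawn structures, the list of bonds that change, the level and the medium. It saw no length, no bond order and no energy. The reaction as drawn is `C=C[C:8]#[N+:3][O-:9].O=C1C=CC(=O)[CH:1]=[C:7]1F>>C=C[C:8]1=[N:3][O:9][C@:7]2(F)C(=O)C=CC(=O)[C@H:1]12`. To fix the names: partner A is `C=C[C:8]#[N+:3][O-:9]`, which bears N3, C8 and O9, and partner B is `O=C1C=CC(=O)[C:7](F)=[CH:1]1`, which bears C1 and C7.

What anyone can read off the drawings comes next. Partner A carries a vinyl group on C8, then N3 with a formal positive charge, then O9 with a formal negative charge. Partner B is a six-membered ring with two carbonyl groups, and its carbon C7 bears the fluorine while C1 bears a hydrogen. C8-C1 forms and O9-C7 forms. C1 and C7 are already joined, so a ring closes, made of C8, N3, O9, C7 and C1, and it shares the C1-C7 edge with the six-membered ring.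

Now the forecaster's reasoning, kept short. The forecaster reasoned that the filled orbital of partner A should interact mainly with the empty orbital of partner B, since two carbonyl groups flank the reacting double bond. It reasoned that this should keep the barrier low for an addition of this type. The forecaster thought that bringing two molecules together would cost entropy, and that the loss of conjugation in the six-membered ring would add to the barrier. The forecaster argued that the vinyl group would delocalise partner A and would make it slightly less reactive. On the geometry, the forecaster expected the carbon-carbon contact to be the tighter of the two, because it mistakenly judged the carbon end of partner A to be the stronger orbital partner, whereas the highest filled orbital of a nitrile oxide is larger on the oxygen. It expected the oxygen-carbon contact to the fluorinated carbon to stay longer. The forecaster assumed that partner B would be relatively undistorted and that the new bonds would still be long, so the saddle point was expected to be early.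

On to the optimised saddle point, where the reacting atoms form a ring of five atoms. The carbon-carbon contact comes out as C8-C1 measuring 2.14 Å at the transition state. The forecast of 2.15 Å for C8-C1 was 0.01 Å too long, which counts as a hit. For scale, the finished ring has C8-C1 measuring 1.52 Å at the product end of the path. The other new contact is found as O9-C7 measuring 2.27 Å at the transition state. About that distance: the forecast of 2.40 Å for O9-C7 was 0.13 Å too long, which counts as a hit. In the finished ring the calculation has O9-C7 measuring 1.41 Å at the product end of the path.

How far have the bonds come at that point? A convention is needed before the answer: charges are IAO charges and bond orders are Wiberg bond orders in the IAO basis, at B3LYP-D3(BJ)/def2-SVP. By that count, C8-C1 has made 33% of its change in bond order at the transition state, and O9-C7 has made 22% of its change in bond order. Pooled, on average the two forming bonds stand at 27% of their change in bond order. Where the saddle point lies on the path: the blind forecast that the transition state would be early holds: the saddle point is early.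

The energies come next, and they need their convention too: what follows is free energy (harmonic, 1 atm) at ωB97M-V/def2-TZVP on geometries from B3LYP-D3(BJ)/def2-SVP in the gas phase wherever nothing else is named, with each barrier counted from the complex of the two partners. The end of the path gives a reaction energy in free energy (harmonic, 1 atm) between the minima at the two ends of the path at ωB97M-V/def2-TZVP//B3LYP-D3(BJ)/def2-SVP in the gas phase that comes to -34.8 kcal/mol. For the climb, the calculation arrives at a barrier of 19.1 kcal/mol in free energy (harmonic, 1 atm) above the complex of the two partners at ωB97M-V/def2-TZVP//B3LYP-D3(BJ)/def2-SVP in the gas phase. Set against this number, the blind forecast of 15.0 kcal/mol for the barrier in free energy (harmonic, 1 atm) above the complex of the two partners at ωB97M-V/def2-TZVP//B3LYP-D3(BJ)/def2-SVP in the gas phase was 4.1 kcal/mol too low.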